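`C[B:4](C)[O:8][CH:3]=[CH2:1].N#Cc1cccc([CH:9]=[O:5])c1`

How do I read this step, atom by atom, from the two molecules on the left to the one on the right?

Start with the ring of atoms in which the bonds change: C1, C3, O8, B4, O5 and C9, six in all, each labelled in the reaction as drawn, `C[B:4](C)[O:8][CH:3]=[CH2:1].N#Cc1cccc([CH:9]=[O:5])c1>>C[B:4](C)[O:5][C@H:9](c1cccc(C#N)c1)[CH2:1][CH:3]=[O:8]`. The step drawn here, read from left to right, is an aldol addition of a boron enolate to an aldehyde over a ring of six in which boron passes from the enolate's oxygen to the aldehyde's.

On the left stand two molecules. The boron enolate, `[CH2:1]=[CH:3][O:8][B:4](C)C`, has a carbon-carbon double bond between C3 and a methylene end, C1; C3 also bears O8, and O8 is bonded to B4, a boron that carries two methyl groups. The aldehyde, `N#Cc1cccc([CH:9]=[O:5])c1`, has its carbonyl group between C9 and O5, and C9 stands on a benzene ring with a cyano group in the meta position. On the right stands one molecule, `CB(C)O[C@@H](CC=O)c1cccc(C#N)c1`, which holds every atom of the two.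

Two bonds are new on the product side. C1-C9 forms, joining the methylene end of the enolate to the carbonyl carbon of the aldehyde, and B4-O5 forms, placing the boron on the oxygen of the aldehyde. One bond is gone: O8-B4 breaks. Bonds of the ring also change their drawn order. C3-O8 rises to a double bond, which makes an aldehyde group at C3, C1-C3 drops to a single bond, and O5-C9 drops to a single bond. C9 is a stereocentre in the product, drawn with one configuration.

Everything here is at B3LYP-D3(BJ)/def2-SVP in the gas phase, the geometries and harmonic frequencies too; throughout this class two molecules become one; each reaction energy is the difference between the separate, relaxed molecules of the two sides: what the product side has, less what the reactant side has; each species counts as an ideal gas at 1 atm, 298.15 K; what is called the entropy term is minus the temperature times the change of entropy: plus where entropy is lost, minus where it is gained. For this step the calculation gives a reaction energy of -25.2 kcal/mol in electronic energy and of -10.3 kcal/mol in free energy: its correction is +14.9 kcal/mol. +12.5 kcal/mol is the entropy term by itself: two freely moving molecules have become one, which trades translation and rotation for vibration; beside the entropy term stands +2.4 kcal/mol of zero-point energy and thermal enthalpy. Whatever the class, over 30,148 computed steps in which two molecules become one, the largest with 28 non-hydrogen atoms, the median correction is +18.1 kcal/mol, four in five from +16.0 kcal/mol to +19.8 kcal/mol; a step of an unknown class can go by the rule by the count of molecules: add 18.1 kcal/mol to its electronic reaction energy, with a margin of 2.1 kcal/mol. The margin is too narrow for some kinds of joining, though, whose correction is only about 15 kcal/mol. In this one class 70 steps are counted: median correction +16.3 kcal/mol, four fifths of them between +15.0 kcal/mol and +16.9 kcal/mol; this step lies under that range. For a further step of the class: add 16.3 kcal/mol to its electronic reaction energy to obtain the one in free energy; margin 1.3 kcal/mol, that range's farthest reach from its median, which covers at least four in five of the counted steps; such a margin covers the correction alone and says nothing of how accurate either reaction energy is. On this step, by the count of molecules alone, -25.2 kcal/mol plus 18.1 kcal/mol gives -7.1 kcal/mol, which lies 3.2 kcal/mol from the computed -10.3 kcal/mol: outside the count's margin of 2.1 kcal/mol. Worked with the class's median, -25.2 kcal/mol plus 16.3 kcal/mol comes to -8.9 kcal/mol, which lies 1.4 kcal/mol from the computed -10.3 kcal/mol, outside the class's margin of 1.3 kcal/mol; on this step the class's rule is the closer of the two.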